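`[H]/[N:6]=[C:7](/N)[N:2](C)[CH2:9]O`

Two bonds carry this step: C9-N2 breaks and C9-N6 forms. The reactant is `[H]/[N:6]=[C:7](/N)[N:2](C)[CH2:9]O` and the product is `C/[N:2]=[C:7](\N)[NH:6][CH2:9]O`. What does a reader need to see in these drawings? C9 is a methylene carbon that bears a hydroxyl group. In the reactant it hangs on N2, which also holds a methyl group and is tied to C7. N6 is the imine nitrogen on the other side of C7, with one hydrogen. A third nitrogen, an amino group, sits on C7 and keeps its place on both sides. In the product the hydroxymethyl group stands on N6, and the double bond is drawn to N2.

So the drawn double bond has to change sides as well. N6-C7 drops to a single bond. C7-N2 rises to a double bond. The four reacting atoms, C9, N2, C7 and N6, close a ring of four at the transition state.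

What has to be known next? How far is C9 from each nitrogen at the saddle point? The calculation gives this geometry: C9-N2 at the transition state, 2.30 Å, is longer than C9-N6, 2.22 Å.

Distances alone do not say how much bonding is left. A common measure is needed: charges are IAO charges and bond orders are Wiberg bond orders in the IAO basis, at B3LYP-D3(BJ)/def2-SVP on the data set's geometries. On that measure the calculation gives a bond order of 0.29 for C9-N2 at the transition state and a bond order of 0.36 for C9-N6. Which of the two has made the greater share of its own change? On each bond's share, the calculation finds that C9-N2 has made 71% of its change in bond order, and C9-N6 has made 35% of its change in bond order. Set side by side, C9-N2 is further along than C9-N6 at the transition state.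

And the two bonds to C7, where do they stand? The calculation gives a bond order of 1.36 for N6-C7 at the transition state and a bond order of 1.45 for C7-N2.

With C9 held by two partial bonds, what charge does it carry, and what do the nitrogens carry? The calculation puts 0.11 e on C9, -0.61 e on N6 and -0.42 e on N2.

Does the saddle point look like one side or the other? As the calculation has it, the two forming and breaking bonds have made 53% of their change in bond order on average, and the saddle point is central.

Only now does the question of height make sense, and a convention has to be fixed for it: energies are given in electronic energy at B3LYP-D3/TZVP in the gas phase, unless something else is named, and a barrier is counted from the reactant as the data set optimised it on its own. The energies are the RGD1 data set's own, at B3LYP-D3/TZVP; the set assigned the saddle point to this reaction with a trained classifier and reports no path followed from it at a DFT level; bond orders and charges are ours, at B3LYP-D3(BJ)/def2-SVP on the data set's geometries. The data set lists this step in the opposite direction: the side told here as the reactant is the one that it lists as the product, and the barrier told here is counted from the data set's own energies of the saddle point and of that side.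

How high is the saddle point for this four-membered ring? The calculation gives a barrier of 66.6 kcal/mol in electronic energy at B3LYP-D3/TZVP in the gas phase (above the reactant as the data set optimised it on its own).

How do the two sides compare, given that both hold the same groups on a different nitrogen? The calculation gives a -3.8 kcal/mol reaction energy in electronic energy at B3LYP-D3/TZVP in the gas phase (between the molecules of the two sides, each as the data set optimised it on its own).

What does the way back cost? For the back reaction the calculation gives a 70.3 kcal/mol reverse barrier in electronic energy at B3LYP-D3/TZVP in the gas phase (above the product as the data set optimised it on its own).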